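A: The forecaster had the two drawn structures, the list of bonds that change, the method and the medium. It had no geometry, no energy and no bond order from the calculation.

B: Then start from the structures. What is there to read?

A: The reactant is `OC=C=NO`, with labels `ON=[C:1]=[CH:4][OH:2]`. C1 stands in the middle of a cumulated chain, double-bonded to nitrogen on one side and to C4 on the other. C4 carries H4 and the hydroxyl oxygen O2. The product is `[H]/[O+:2]=[C-:4]\[CH:1]=N\O`, where H4 stands on the neighbouring carbon.

B: So a hydrogen moves from one carbon to the next.

A: Yes. C4-H4 breaks and C1-H4 forms. The reacting atoms C1, C4 and H4 make a ring of three atoms at the transition state. In the drawn product C4 has a formal negative charge, O2 a formal positive one.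

B: How did the forecaster get from there to a barrier?

A: The forecaster reasoned that the product is a carbene-like species and should lie above the cumulene in energy. It thought that the way back from such a species would need a barrier of its own. The forward barrier was expected to be that reverse barrier with the energy of forming the product on top.

B: And the place of the transition state on the path?

A: The forecaster argued that a product so costly to make should push the transition state toward the product side. H4 was expected to be largely attached to C1 there while still in contact with C4.

B: What of the two distances?

A: The forecaster pictured a bridging hydrogen above the carbon-carbon bond. The two distances were expected to be close to each other, and the forming one was guessed to be the shorter.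

B: Now the calculation. What does the geometry of the saddle point look like?

A: H4 starts with C4-H4 measuring 1.09 Å at the reactant end of the path. The saddle point shows lengths of 1.32 Å for C1-H4 and 1.40 Å for C4-H4 at the transition state. On the other side the calculation gives C1-H4 measuring 1.13 Å at the product end of the path, and the path runs in one stage.

B: How far have the bonds changed at that point?

A: A word on terms: by bond order is meant the Wiberg bond order in the IAO basis, by charge the IAO charge, at B3LYP-D3(BJ)/def2-SVP. The calculation gives a C1-H4 bond order of 0.47 at the transition state and a C4-H4 bond order of 0.40. For the pair, the two forming and breaking bonds have made 56% of their change in bond order on average.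

B: Do the neighbouring bonds take part?

A: The calculation gives a C4-O2 bond order of 1.23 and a C4-C1 bond order of 1.50.

B: Does H4 travel with much charge?

A: The calculation puts 0.17 e on H4 at the reactant end of the path and 0.19 e on H4 at the transition state.

B: Then the energies. What is the convention?

A: It is this: unless something else is named, an energy here is an electronic energy at ωB97M-V/def2-TZVP on geometries from B3LYP-D3(BJ)/def2-SVP in the gas phase, and a barrier is counted from the minimum at the reactant end of the path. With the three functionals, on this one geometry the barrier in electronic energy above the minimum at the reactant end of the path in the gas phase comes to 60.7 kcal/mol at B3LYP-D3(BJ)/def2-SVP, 62.2 kcal/mol at M06-2X/def2-TZVP and 60.8 kcal/mol at ωB97M-V/def2-TZVP.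

B: And the product end?

A: The calculation gives a reaction energy of 27.6 kcal/mol in electronic energy between the minima at the two ends of the path at ωB97M-V/def2-TZVP//B3LYP-D3(BJ)/def2-SVP in the gas phase.

B: Go through the guesses, one at a time. The height?

A: On the height, the blind forecast of 62.0 kcal/mol for the barrier in electronic energy above the minimum at the reactant end of the path at ωB97M-V/def2-TZVP//B3LYP-D3(BJ)/def2-SVP in the gas phase came out 1.2 kcal/mol too high, which counts as a hit.

B: The place on the path?

A: There, the blind forecast that the transition state would be late does not hold: the transition state is central.

B: The forming bond?

A: For that distance, the blind forecast of 1.32 Å for C1-H4 at the transition state came out exactly right, which counts as a hit.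

B: And the breaking one?

A: For the other distance, the forecast of 1.36 Å for C4-H4 came out 0.04 Å too short, which counts as a hit.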